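Student: How high is the barrier when this aziridine opens by shifting a hydrogen, and what does the transition state look like?

Tutor: Let us begin with what a forecaster could see and what was hidden. Visible were the two drawn structures, `NC(=O)[C@@H:1]1[NH:8][CH2:6]1` and `NC(=O)[CH2:1][NH+:8]=[CH-:6]`, the list of bonds that change, the method and the medium. Hidden was every number of the calculation. The reactant is a three-membered ring of C1, C6 and N8, with a carboxamide group on C1. In the step C1-C6 breaks, C6-H6 breaks and C1-H6 forms. The product is an open chain in which C6 carries a formal negative charge and N8 a formal positive one.

The forecaster reasoned that the step, read backwards, is the insertion of a carbene carbon into a bond to hydrogen, and it thought that such an insertion should cost very little. The forward barrier was therefore expected to be set by the energy difference between ring and open chain. The forecaster argued that losing a carbon-carbon bond should be costly, and that opening the ring and donation from the nitrogen lone pair would repay only part of it. The carboxamide group was expected to help little. From this the forecaster concluded that the product should lie well above the reactant, and that the barrier should be high in turn. With the reverse step thought to be almost free, the forecaster pictured a late transition state. It reasoned that C1-C6 should be largely gone there, and that H6 should already sit near C1 at a distance somewhat beyond a normal bond to hydrogen.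

Now to the optimised saddle point, starting with the geometry. The ring bond begins with C1-C6 at 1.49 Å at the reactant end of the path, and the saddle point has C1-C6 at 1.86 Å at the transition state. On that distance, the forecast of 2.15 Å for C1-C6 was 0.29 Å too long. The migrating hydrogen comes next: C6-H6 at the transition state, 1.56 Å, is longer than C1-H6, 1.19 Å. The blind forecast of 1.35 Å for C1-H6 at the transition state was 0.16 Å too long.

How far have the bonds come? A word on terms: by bond order is meant the Wiberg bond order in the IAO basis, by charge the IAO charge, at B3LYP-D3(BJ)/def2-SVP. Counted that way, the three forming and breaking bonds have made 69% of their change in bond order on average at the transition state, with a synchronicity of 0.96 at the transition state. Turning to the position of the saddle point on the path: the blind forecast that the transition state would be late holds: the saddle point is late.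

That leaves the energy. As a convention, energies are given in electronic energy at ωB97M-V/def2-TZVP//B3LYP-D3(BJ)/def2-SVP in the gas phase, unless something else is named, and a barrier is counted from the minimum at the reactant end of the path. The climb from the ring comes out as a barrier of 72.2 kcal/mol in electronic energy above the minimum at the reactant end of the path at ωB97M-V/def2-TZVP//B3LYP-D3(BJ)/def2-SVP in the gas phase. Set against that figure, the blind forecast of 58.0 kcal/mol for the barrier in electronic energy above the minimum at the reactant end of the path at ωB97M-V/def2-TZVP//B3LYP-D3(BJ)/def2-SVP in the gas phase was 14.2 kcal/mol too low.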